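I start with what sits on the atoms that have to react. In the pyrone `O=c1o[cH:3][cH:5][cH:9][cH:7]1`, a six-membered ring of five carbons and one oxygen, C3 is bonded directly to the ring oxygen and C7 to the carbonyl carbon. C5 and C9 lie between them, and all four of these ring carbons carry one hydrogen each. In the alkyne `COB(OC)[C:8]#[CH:1]`, C8 carries the boron atom with its two methoxy groups, and C1 at the other end of the triple bond carries a hydrogen.

The step as drawn is `O=c1o[cH:3][cH:5][cH:9][cH:7]1.COB(OC)[C:8]#[CH:1]>>COB(OC)[C:8]1=[CH:1][C@@H:3]2OC(=O)[C@H:7]1[CH:9]=[CH:5]2`. The step drawn here, read from left to right, is a Diels-Alder reaction of a 2-pyrone with an alkyne. Two bonds form, C7-C8 and C3-C1, so the ring carbon next to the carbonyl joins the alkyne carbon that holds boron, and the ring carbon next to the ring oxygen joins the alkyne carbon that holds hydrogen. In the drawn product, C8-C1 is a double bond with boron still on C8, C9-C5 is a double bond, and C7-C9 and C5-C3 are single bonds. The ring oxygen and the carbonyl group stay on, as a bridge between C3 and C7. What the drawing leaves open is how high the barrier stands and where on the way the transition state lies.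

Unless something else is named, barriers are counted from the complex of the two partners and given in electronic energy, in the gas phase, at B3LYP-D3(BJ)/def2-SVP. By bond order is meant the Wiberg bond order in the IAO basis, by charge the IAO charge.

Take the two pairs of atoms that must meet, C7 with C8 and C3 with C1. 26% into the stretch of the path in which the bonds change, the electronic energy at B3LYP-D3(BJ)/def2-SVP in the gas phase stands at 21.5 kcal/mol above the complex of the two partners; C7-C8 is 2.56 Å long (bond order 0.14), C3-C1 is 2.17 Å long (0.27).

Where does the transition state lie on the way to the new bonds C7-C8 and C3-C1? The transition state comes at 37% of the stretch of the path in which the bonds change. How high is the climb to it? The calculation gives a barrier that comes to 23.6 kcal/mol in electronic energy above the complex of the two partners at B3LYP-D3(BJ)/def2-SVP in the gas phase. Beside it stands a barrier that comes to 26.4 kcal/mol in electronic energy above the complex of the two partners at ωB97M-V/def2-TZVP//B3LYP-D3(BJ)/def2-SVP in the gas phase. How far have the two forming bonds come there? At the transition state the two forming bonds stand, on average, at 36% of their change in bond order; under 40% counts as early and over 60% as late, so it is early; the per cent of the stretch measures something else, the place on the way.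

Look again at C7-C8 and C3-C1. 50% into the stretch of the path in which the bonds change, the electronic energy at B3LYP-D3(BJ)/def2-SVP in the gas phase stands at 19.9 kcal/mol above the complex of the two partners; C7-C8 is 2.37 Å long (bond order 0.40), C3-C1 is 1.80 Å long (0.70). The point at 50% of that stretch is not the path's end: its energy stands 43.3 kcal/mol above the minimum at the product end of the path. The whole step carries a -23.4 kcal/mol reaction energy in electronic energy between the minima at the two ends of the path at B3LYP-D3(BJ)/def2-SVP in the gas phase.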